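The step, each time, is a rotation around the bond from carbon to nitrogen in an N-aryl amide. The molecules below all carry this unit: an amide carbon with its oxygen, joined to a nitrogen that holds a hydrogen and a ring carbon. Energies and coordinates were obtained with the neural network potential OrbMol v2.

`C(N1CCCCC1)(=O)c1cnc2n(-c3cc(OC)ccc3)[c:5]([NH:2][C:4](=[O:3])[c:1]3cc(C#N)ccc3)nc2c1`, compound P, places a benzene ring on the amide carbon C4 through C1, and that ring bears a nitrile group. Its nitrogen N2 is attached at C5, a carbon of a five-membered imidazole ring fused to a pyridine ring; the neighbouring ring nitrogen holds a methoxyphenyl group, and the pyridine carries a piperidine amide. In the first minimum H2 of compound P stands on the side of O3, and in the second minimum C5 does. In the first minimum C4-N2 of compound P is 1.39 Å, at the transition state 1.45 Å, in the second minimum 1.37 Å. A turn about C5-N2 of compound P comes with the motion, and the group joined through C4-C1 of compound P turns as well.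

`Fc1cc(ccc1Sc1[c:7]([NH:8][C:10](=[O:11])C)cc2c(C(=O)CC2)c1)F`, compound Q, is an acetamide: C10 holds O11 and a methyl group, and N8 holds H8 and C7. C7 belongs to the benzene ring of an indanone, a six-membered ring fused to a five-membered ring with a ketone, and the ring carbon beside C7 bears a sulfur bridge to a difluorophenyl ring. C7 and H8 of compound Q trade places: C7 is on the side of O11 in the first minimum, H8 in the second minimum. In the first minimum C10-N8 of compound Q is 1.38 Å, at the saddle point 1.45 Å, in the second minimum 1.39 Å. The group joined through N8-C7 of compound Q turns as well.

`n1ccc[c:18](c1C(=O)Nc1sccn1)[NH:16][C:13](=[O:15])[C:17](O)=[O:14]`, compound R, has C13 attached to O15 and to C17, the carbon of a carboxylic acid group that holds O14 and a hydroxyl. N16 holds H16 and joins C18 of a pyridine ring, and the ring carbon beside C18 carries an amide leading to a thiazole ring. In the first minimum C18 of compound R stands on the side of O15, and in the second minimum H16 does. In the first minimum C13-N16 of compound R is 1.36 Å, at the transition state 1.42 Å, in the second minimum 1.36 Å. C17-C13 of compound R turns as well on the way.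

The potential stands in for ωB97M-V/def2-TZVPD. Each amide carbon carries a different partner: an aryl ring in the first molecule, a methyl group in the second, an acid carbon in the third. How do the barriers of the series rank? Barriers start from the first minimum, as gas-phase electronic energy. The first step passes over a saddle point 9.4 kcal/mol above the start for compound P. A single starting conformer stands behind each barrier. Counted from the start, the final form of compound P is 1.2 kcal/mol higher. The second step meets a barrier of 14.8 kcal/mol for compound Q, and the step of compound Q ends 4.8 kcal/mol above its start. The last step needs a climb of 20.0 kcal/mol to the saddle point for compound R. A single transition state was computed per molecule, and more may exist. The second minimum of compound R sits 8.0 kcal/mol above the first. The barriers rise in the order compound P, compound Q, compound R. The contact H16···O14 of compound R is 2.2 Å in the first minimum, 3.9 Å in the transition state and 3.9 Å in the second minimum. These are different molecules, so a gap in barrier need not come from the axis alone.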